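`C/[N+:9]([CH2-:8])=[CH:4]/C#N.Br[C:1]#[CH:6]>>C[N:9]1[CH2:8][C:1](Br)=[CH:6][C@H:4]1C#N`

`C/[N+:9]([CH2-:8])=[CH:4]/C#N.C[C:1]#[CH:6]>>C[N:9]1[CH2:8][C:1](C)=[CH:6][C@@H:4]1C#N`

Taken from left to right as drawn, the one reaction is a 1,3-dipolar cycloaddition of an azomethine ylide to an alkyne and so is the other.

A single group distinguishes the two reactions: the bromo member carries a bromine atom on C1, the methyl member a methyl group on C1. On the left-hand side of each stand two molecules: the azomethine ylide, identical in both members, with its methylene end C8 on N9 and its cyano group on C4; and the alkyne, with the triple bond C6-C1. The right-hand side of each is one molecule, a five-membered ring holding a double bond. It has two bonds that the left-hand side lacks, C4-C6 and C8-C1. No connection between atoms is gone, the triple bond C6-C1 drops to a double bond, and the double bond C4-N9 drops to a single bond. The changed group stands on C1 on both sides, on an atom whose bonds change: an alkyne carbon on the left, a ring carbon joined to C8 and C6 on the right.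

The structures of reactants and products were optimised once, at B3LYP-D3(BJ)/def2-SVP, and both levels use them; lower means more negative or less positive, and a lower member is named only where the two differ by more than 1.0 kcal/mol; what is compared throughout is the electronic reaction energy in the gas phase; for both members the reaction energy is taken between the separate, relaxed molecules of the two sides, right-hand side less left-hand side.

At B3LYP-D3(BJ)/def2-SVP, -78.9 kcal/mol is computed as the reaction energy of the bromo member, -72.2 kcal/mol as that of the methyl member: the bromo member is lower in reaction energy by 6.7 kcal/mol.

The bromo member's reaction energy at ωB97M-V/def2-TZVP amounts to -82.6 kcal/mol, the methyl member's to -75.9 kcal/mol, so that the bromo member lies 6.7 kcal/mol lower.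

Subtracting the bromo member's reaction energy from the methyl member's gives the energy of a formal exchange: the methyl member's reaction forwards, the bromo member's backwards.

As the level changes, the bromo member's reaction energy shifts by -3.7 kcal/mol, the methyl member's by -3.7 kcal/mol; the difference is +6.7 kcal/mol both times: unchanged to the tenth.

Within the class (545 counted pairs from 374 reactions), a pair's difference changes by a median of 0.8 kcal/mol, against 3.6 kcal/mol for a reaction energy alone, both as sizes; in eight pairs out of ten the change is 1.9 kcal/mol or less; a lower member is named at B3LYP-D3(BJ)/def2-SVP in 468 pairs; at ωB97M-V/def2-TZVP that member stays lower in 447, gives way in none, and the call is too close in 21; that count includes this pair.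

Given a further pair from this class, estimate the difference at ωB97M-V/def2-TZVP by the one at B3LYP-D3(BJ)/def2-SVP; eight times out of ten the two lie within 1.9 kcal/mol; of the 468 ranked pairs the ranking survives in 447; the 0.8 kcal/mol of a difference compares with 3.6 kcal/mol for a reaction energy on its own: at least double; agreement between the two settings is counted; the accuracy of either level is a separate matter.

In this pair the difference is the same to the tenth at both settings, within the rule's 1.9 kcal/mol; and the bromo member keeps the lower reaction energy from B3LYP-D3(BJ)/def2-SVP to ωB97M-V/def2-TZVP.

How often such an estimate holds was counted on some computed cases of the class; for further cases it may hold less often.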